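`C[N:7](C)/[C:3](N)=[N:6]\[C:2]#N`

Three nitrogens sit on C3 of the reactant, and a cyano group sits on one of them: `C[N:7](C)/[C:3](N)=[N:6]\[C:2]#N>>C[N:7](C)[C:2]#N.N[C:3]#[N:6]`. The bonds that change in this step: a carbon-nitrogen bond forms, two carbon-nitrogen bonds break and a carbon-nitrogen double bond becomes a triple bond; the members of its class, steps that start from one molecule, drawn from a public data set and recomputed here, share this pattern. The class takes in which changing bonds share an atom and leaves out all else in a structure; in size the members go up to 9 non-hydrogen atoms.

The reactant is a cyanoguanidine, one molecule that gives two. C3 is its central carbon, and it carries N7 with two methyl groups, an amino group, and N6 through a double bond. As drawn, N7 and N6 bear no hydrogen, while the amino group on C3 bears two. N6 carries C2, the carbon of the cyano group, and C2 has no neighbours beyond N6 and the cyano nitrogen. The chain runs N7, C3, N6, C2, so N7 and C2 stand three bonds apart in the drawing. In this step N7-C2 forms, N6-C2 breaks and N7-C3 breaks. At the saddle point the reacting atoms N7, C3, N6 and C2 form a ring of four atoms. One product is dimethylcyanamide, `C[N:7](C)[C:2]#N`, in which N7 now bears the cyano carbon C2. The other is cyanamide, `[N:6]#[C:3]N`, in which C3 bears the amino group and a triple bond to N6.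

Gas phase, electronic energies, barriers from the minimum at the reactant end of the path; the geometries come from B3LYP-D3(BJ)/def2-SVP. 81.6 kcal/mol at M06-2X/def2-TZVP, 80.2 kcal/mol at ωB97M-V/def2-TZVP: this step's barrier moves by -1.4 kcal/mol between the two. In its class, 36 steps computed alike, the same change comes to -1.3 kcal/mol in the median and to between -2.0 kcal/mol and -0.4 kcal/mol in eight of ten: this step lies inside that span. For a next step of this class computed alike, add the class's median to its barrier at M06-2X/def2-TZVP and allow 0.9 kcal/mol either way for the barrier at ωB97M-V/def2-TZVP: of the steps counted, eight of ten or more bear that out. Left as it stands, this step's 81.6 kcal/mol at M06-2X/def2-TZVP lies 1.4 kcal/mol from its barrier at ωB97M-V/def2-TZVP; the class's median added gives a sum of 80.3 kcal/mol, 0.1 kcal/mol away: within the allowance. The 36 steps counted include this step.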